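On seeing `COC(=O)C[N+:8](=[CH2:6])[O-:5].COC[CH:1]=[CH2:4]>>COC[C@@H:1]1[O:5][N:8](CC(=O)OC)[CH2:6][CH2:4]1`, the forecaster judged that the bare methylene C6 would be quite reactive. As drawn, from left to right, this step is a 1,3-dipolar cycloaddition of a nitrone to an alkene. Partner A is `[CH2:6]=[N+:8]([O-:5])CC(=O)OC`, which bears O5, C6 and N8, and partner B is `[CH2:4]=[CH:1]COC`, which bears C1 and C4. C6 is joined to N8, which also bears O5 and the methylene that leads to the ester group. C1 carries the methoxymethyl group, and C4 is the terminal methylene of the alkene. C6-C4 forms and O5-C1 forms, while C6-N8 drops to a single bond and C4-C1 drops to a single bond. The drawn product is a five-membered ring.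

The forecaster judged the alkene of partner B to be neither conjugated nor strongly polarized. It reasoned that this pairing should meet the barrier of a simple nitrone and a simple alkene in the gas phase. The forecaster reasoned that O5-C1 would stay the longer forming distance because it mistook C6 for the more nucleophilic terminus, which in a nitrone is the oxygen, and took C4 to be the better acceptor. The forecaster concluded that the transition state would be early because both forming distances should lie well beyond bonding lengths and the reaction should be exothermic.

Now to the calculation. The saddle point is the endo one, and its reacting atoms form a ring of five. It has a single imaginary frequency of 409i cm-1, and the path has a single stage. Its geometry has C6-C4 measuring 2.16 Å at the transition state. The forecast of 2.20 Å for C6-C4 was 0.04 Å too long, which counts as a hit. On the oxygen side, the same structure has O5-C1 measuring 2.19 Å. The forecast of 2.35 Å for O5-C1 was 0.16 Å too long. The finished ring has C6-C4 measuring 1.54 Å at the product end of the path and O5-C1 measuring 1.45 Å.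

What of the frontier orbitals of the two molecules? In the calculation, the gap from the HOMO of partner B to the LUMO of partner A at B3LYP-D3(BJ)/def2-SVP, 6.2 eV, is smaller than the gap from the HOMO of partner A to the LUMO of partner B at B3LYP-D3(BJ)/def2-SVP, 6.5 eV.

The energies come next. What follows is electronic energy at B3LYP-D3(BJ)/def2-TZVP on geometries from B3LYP-D3(BJ)/def2-SVP in the gas phase, with each barrier counted from the separated molecules, wherever nothing else is named. Across the whole step the calculation gives a -29.5 kcal/mol reaction energy between the separate, relaxed molecules of the two sides, in electronic energy at B3LYP-D3(BJ)/def2-TZVP//B3LYP-D3(BJ)/def2-SVP in the gas phase. Reaching the geometry of the saddle point has a cost for each molecule: the electronic distortion energy of partner A at B3LYP-D3(BJ)/def2-SVP in the gas phase, 14.7 kcal/mol, is larger than that of partner B, 8.3 kcal/mol. Against that cost stands an electronic interaction energy of -20.8 kcal/mol between the two distorted partners at the transition state at B3LYP-D3(BJ)/def2-SVP in the gas phase. One set of structures, the saddle point and the minima on both sides as optimised at B3LYP-D3(BJ)/def2-SVP, gives a barrier in electronic energy above the separated molecules in the gas phase of 2.1 kcal/mol at B3LYP-D3(BJ)/def2-SVP, 9.0 kcal/mol at B3LYP/6-31G(d), 4.2 kcal/mol at M06-2X/6-31G(d), 10.1 kcal/mol at M06-2X/def2-TZVP and 8.3 kcal/mol at B3LYP-D3(BJ)/def2-TZVP. The blind forecast of 14.0 kcal/mol for the barrier in electronic energy above the separated molecules at B3LYP-D3(BJ)/def2-TZVP//B3LYP-D3(BJ)/def2-SVP in the gas phase was 5.7 kcal/mol too high.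

How far have the bonds come at the saddle point? The charges are IAO charges and the bond orders are of Wiberg's kind, in the IAO basis, at B3LYP-D3(BJ)/def2-SVP. The forming pair shows a bond order of 0.40 for C6-C4 at the transition state and a bond order of 0.31 for O5-C1. Among the bonds already present in the reactants, the structure has a bond order of 1.37 for C6-N8, a bond order of 1.54 for C4-C1 and a bond order of 1.21 for N8-O5. Turning to the atoms at the carbon-carbon contact, C6 carries -0.26 e on C6 at the reactant end of the path, then -0.18 e on C6 at the transition state. Its partner C4 carries -0.31 e on C4 at the reactant end of the path, then -0.33 e on C4 at the transition state. In the motion across the saddle point, of the stretching of the two forming bonds in the imaginary mode, C6-C4 makes up 66%. Measured by bond order, C6-C4 has made 40% of its change in bond order at the transition state, and O5-C1 has made 33% of its change in bond order. The two forming bonds have made 37% of their change in bond order on average, with a synchronicity of 0.90 at the transition state. As for the position of the saddle point along the path, the blind forecast that the transition state would be early holds: the transition state is early. On the same geometries the more reliable ωB97M-V/def2-TZVP gives this step a barrier of 9.2 kcal/mol and a reaction energy of -39.7 kcal/mol.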